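`COC(=O)CC[C:1](=[O:6])[CH2:2][SiH3:8]>>COC(=O)CC[C:1]([O:6][SiH3:8])=[CH2:2]`

`CCOC(=O)C[C:1](=[O:6])[CH2:2][SiH3:8]>>CCOC(=O)C[C:1]([O:6][SiH3:8])=[CH2:2]`

Read from left to right, both reactions drawn here are of one class: each is a 1,3-shift of a silyl group from carbon to oxygen.

The reacting atoms are the same in the (methoxycarbonyl)methyl member and the ethoxycarbonyl member: each reactant is a ketone whose carbonyl carbon C1 holds O6 by a double bond and carries the methylene carbon C2, and C2 bears the silyl group through its silicon, Si8. In both reactions the Si8-O6 bond forms and the Si8-C2 bond breaks. In the same step C1-O6 drops to a single bond and C2-C1 rises to a double bond. On its other side C1 carries another methylene carbon, also common to both reactants, and this carbon bears the one group that is changed. In the (methoxycarbonyl)methyl member that group is a methylene carbon joined to the carbonyl carbon of a methyl ester; in the ethoxycarbonyl member it is the carbonyl carbon of an ethyl ester. The changed group thus stands further off, attached one atom away from C1. Each product keeps its ester and has C2 as a terminal methylene double-bonded to C1, with O6 on C1 carrying the silyl group.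

For either member a barrier is the height above the reactant at its lowest located minimum; the geometries come from the gas phase for both media; the kind of energy and the level stay the same throughout: electronic energy, at B3LYP-D3(BJ)/def2-SVP; two barriers that lie 1.0 kcal/mol or less apart count as too close to call.

In the gas phase the barrier is 32.2 kcal/mol for the (methoxycarbonyl)methyl member and 33.0 kcal/mol for the ethoxycarbonyl member; with 0.8 kcal/mol between the two, the barriers are too close to call.

In a conductor-like polarizable continuum model of acetonitrile one finds a barrier of 32.0 kcal/mol for the (methoxycarbonyl)methyl member and of 33.1 kcal/mol for the ethoxycarbonyl member; the gap is 1.1 kcal/mol, and the lower barrier is the (methoxycarbonyl)methyl member's.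

The change from the gas phase to the conductor-like model of acetonitrile moves the (methoxycarbonyl)methyl member's barrier by -0.2 kcal/mol and the ethoxycarbonyl member's by +0.1 kcal/mol; the gap between the two, counted as the ethoxycarbonyl member's barrier less the (methoxycarbonyl)methyl member's, changes from +0.8 kcal/mol to +1.1 kcal/mol, by 0.3 kcal/mol.

Across 196 counted pairs of 185 reactions in this class, the sizes of the moves have these medians: 0.8 kcal/mol for a barrier, 0.5 kcal/mol for a gap; for eight of ten gaps the move is 0.9 kcal/mol or less; the order that is called in the gas phase, in 127 pairs, stands in the conductor-like model of acetonitrile in 114, is turned round in none and is too close to call in 13; this pair is among those counted.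

Should a further pair of this class come up, the gap in the conductor-like model of acetonitrile is estimated as the gap in the gas phase, plus or minus 0.9 kcal/mol in eight cases of ten; against a gap's 0.5 kcal/mol, a barrier's own median move is 0.8 kcal/mol: more, but not twice as much; these numbers leave aside how near the continuum model comes to the truth.

Here the gap moves by 0.3 kcal/mol and so lies within the 0.9 kcal/mol that eight of ten keep; the order of the two is too close to call in the gas phase and called in the conductor-like model of acetonitrile, with the (methoxycarbonyl)methyl member the lower.

How often such an estimate holds was counted on some computed cases of the class; for further cases it may hold less often.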